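Two bonds have to be made in `COC(=O)[C:2](C)=[N+:8]=[N-:6].c1coc([C:1]#[CH:7])n1>>COC(=O)[C@@:2]1(C)[N:8]=[N:6][C:1](c2ncco2)=[CH:7]1`: C2-C7 and N6-C1. Others must give way as well: C2-N8 drops to a single bond, and the triple bond C7-C1 becomes a double bond. C2 carries the ester group and the methyl group, C1 carries the oxazole ring, and C2, N8, N6, C1 and C7 stand in one ring of five atoms in the product.

The step drawn here, read from left to right, is a 1,3-dipolar cycloaddition of a diazo compound to an alkyne.

What has to be known before anyone quotes a barrier? How high is the climb, in which kind of energy, and from which zero? One saddle point can carry several figures, each of them correct, so every figure must state what it is. Unless something else is named, barriers are counted from the separated molecules and given in electronic energy, in the gas phase, at ωB97M-V/def2-TZVP//B3LYP-D3(BJ)/def2-SVP.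

The bare figure comes first: the calculation places the saddle point at a barrier of 15.2 kcal/mol in electronic energy above the separated molecules at ωB97M-V/def2-TZVP//B3LYP-D3(BJ)/def2-SVP in the gas phase. Does zero-point energy change that picture? The next entry is a barrier of 15.8 kcal/mol in electronic energy with zero-point energy above the separated molecules at ωB97M-V/def2-TZVP//B3LYP-D3(BJ)/def2-SVP in the gas phase. And what of enthalpy? Here the step has a barrier of 15.5 kcal/mol in enthalpy above the separated molecules at ωB97M-V/def2-TZVP//B3LYP-D3(BJ)/def2-SVP in the gas phase.

Free energy is the next thing to test. The harmonic treatment yields a barrier of 28.0 kcal/mol in free energy (harmonic, 1 atm) above the separated molecules at ωB97M-V/def2-TZVP//B3LYP-D3(BJ)/def2-SVP in the gas phase. Does the handling of the low modes matter? With that treatment the figure reads as a barrier of 29.2 kcal/mol in free energy (low modes after Grimme, 1 atm) above the separated molecules at ωB97M-V/def2-TZVP//B3LYP-D3(BJ)/def2-SVP in the gas phase.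

One choice remains open. The standard state of a free energy for dissolved molecules is the reference concentration at which every species is taken to stand. Under that convention the step comes out with a barrier of 27.4 kcal/mol in free energy (low modes after Grimme, 1 M) above the separated molecules at ωB97M-V/def2-TZVP//B3LYP-D3(BJ)/def2-SVP in the gas phase.

Is the separated pair the right zero, though? The two partners also form a complex, and that minimum at the reactant end of the path is a starting point of its own. From it the calculation reports a barrier of 21.6 kcal/mol in electronic energy above the complex of the two partners at ωB97M-V/def2-TZVP//B3LYP-D3(BJ)/def2-SVP in the gas phase.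

Where does the step lead? The path has a reaction energy of -45.2 kcal/mol in electronic energy between the minima at the two ends of the path at ωB97M-V/def2-TZVP//B3LYP-D3(BJ)/def2-SVP in the gas phase. It also has a reaction energy of -39.2 kcal/mol in electronic energy between the minima at the two ends of the path at B3LYP-D3(BJ)/def2-SVP in the gas phase.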